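What stays the same in this comparison is one whole reacting partner, `CC(=O)/[CH:4]=[N+:8](/C)[O-:3]`, together with the fate of its atoms. The methoxy member is drawn as `CC(=O)/[CH:4]=[N+:8](/C)[O-:3].CO[C:7]#[CH:1]>>CO[C:7]1=[CH:1][O:3][N:8](C)[C@@H:4]1C(C)=O`. The methylthio member is the same reaction with `[CH:1]#[C:7]SC` in place of `[CH:1]#[C:7]OC`. In each case C4-C7 forms and O3-C1 forms in the same step, C4-N8 drops to a single bond, and C7-C1, a triple bond at the start, stands as a double bond in the product. Each product carries a ring of five atoms.

The one change is the atom through which the group is attached: sulfur in the methylthio member, where the methoxy member has oxygen. That atom is bonded directly to C7, so the variation sits on a carbon that receives a new bond, and C1 lies one atom further off. Two questions are open. What does the exchange do to the barrier? And does its effect stay at C4-C7, or does it also reach O3-C1?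

Unless something else is named, an energy here is an electronic energy at ωB97M-V/def2-TZVP on geometries from B3LYP-D3(BJ)/def2-SVP in the gas phase and a barrier is counted from the separated molecules. For the barrier itself, from the methoxy member to the methylthio member the barrier in electronic energy above the separated molecules at ωB97M-V/def2-TZVP//B3LYP-D3(BJ)/def2-SVP in the gas phase goes down by 2.8 kcal/mol, from 13.6 kcal/mol to 10.8 kcal/mol. A second pair of barriers stands beside these: the barrier in electronic energy above the separated molecules at B3LYP-D3(BJ)/def2-SVP in the gas phase for the methylthio member, 6.9 kcal/mol, is lower than that for the methoxy member, 9.9 kcal/mol.

The discussion now turns to the two saddle points. The bond orders are of Wiberg's kind, in the IAO basis and the charges are IAO charges, at B3LYP-D3(BJ)/def2-SVP. As to position on the path, the transition state is early in both members. The substituted carbon is the natural place to begin, with the bond that it receives. C4-C7 at the transition state of the methylthio member, 2.29 Å, is longer than that bond at the transition state of the methoxy member, 2.17 Å. At the other end of the former triple bond, O3-C1 at the transition state of the methylthio member, 2.00 Å, is shorter than that bond at the transition state of the methoxy member, 2.15 Å. Within the methoxy member, C4-C7 and O3-C1 are about equally far along at the transition state of the methoxy member. The step ends at the ring product, and there the reaction energy in electronic energy between the separate, relaxed molecules of the two sides at ωB97M-V/def2-TZVP//B3LYP-D3(BJ)/def2-SVP in the gas phase for the methylthio member, -49.4 kcal/mol, is higher than that for the methoxy member, -52.9 kcal/mol.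

The charges remain to be examined, beginning with the molecule common to both reactions. On that side, the two members are about the same in the charge on C4 and the charge on O3, all at the transition state. At the substituted carbon, the charge on C7 at the transition state of the methoxy member, 0.11 e, is more positive than that at the transition state of the methylthio member, -0.26 e. At its neighbour, the charge on C1 at the transition state of the methoxy member, -0.27 e, is more negative than that at the transition state of the methylthio member, -0.18 e. Does the charge on C1 at the transition state go along with the barrier here?

In this pair the lower barrier in electronic energy above the separated molecules at ωB97M-V/def2-TZVP//B3LYP-D3(BJ)/def2-SVP in the gas phase goes with the less negative charge on C1 at the transition state.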